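Two reactants stand side by side, `O=C([C:3]1=[CH:2][CH2:6][CH2:7]1)C(F)(F)F` and `CC(=O)c1ccc([C:3]2=[CH:2][CH2:6][CH2:7]2)cc1`, and each carries a four-membered ring with one double bond. That double bond joins C2 and C3, and the position that varies is the group on C3. In the trifluoroacetyl member a carbonyl carbon is bonded directly to C3 and bears the trifluoromethyl group. In the 4-acetylphenyl member a benzene ring is bonded to C3, and the acetyl group stands at the opposite end of that ring. Both rings open in the same way, as drawn for the first member in `O=C(C(F)(F)F)[C:3]1=[CH:2][CH2:6][CH2:7]1>>O=C(C(F)(F)F)[C:3]([CH:2]=[CH2:6])=[CH2:7]`. C6-C7 breaks, C6-C2 rises to a double bond, C3-C7 rises to a double bond and C2-C3 drops to a single bond. The varied group stands on C3, next to C7, an end of the breaking bond.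

The forecaster reasoned that both groups would already conjugate with the C2-C3 double bond in the reactant. It reasoned that the question would be what each group adds as that alkene grows into a diene at the transition state. The forecaster judged that the aryl ring should add a modest stabilization, and that the distant acetyl group would add a small pull. The forecaster thought that the trifluoromethyl group would make the carbonyl strongly electron-poor. The forecaster argued that such a carbonyl on C3 should interact with the high-lying occupied orbital of the half-formed diene much more efficiently than a ring with a distant acetyl group. The forecaster expected the trifluoroacetyl member to have the lower barrier, with a real gap between the two.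

The level is ωB97M-V/def2-TZVP//B3LYP-D3(BJ)/def2-SVP in the gas phase and the energies are given in electronic energy, unless something else is named; a barrier is counted from the reactant at its lowest located minimum. The blind forecast that the trifluoroacetyl member would have the lower barrier holds: the barrier in electronic energy above the reactant at its lowest located minimum at ωB97M-V/def2-TZVP//B3LYP-D3(BJ)/def2-SVP in the gas phase for the 4-acetylphenyl member, 37.2 kcal/mol, is higher than that for the trifluoroacetyl member, 36.1 kcal/mol. On the size of the difference, the blind forecast of 2.0 kcal/mol for the gap by which the trifluoroacetyl member would lie below the other, both barriers taken in electronic energy above the reactant at its lowest located minimum at ωB97M-V/def2-TZVP//B3LYP-D3(BJ)/def2-SVP in the gas phase, came out 0.9 kcal/mol too large, which counts as a hit. Read from one member across to the other, the barrier in electronic energy above the reactant at its lowest located minimum at ωB97M-V/def2-TZVP//B3LYP-D3(BJ)/def2-SVP in the gas phase of the 4-acetylphenyl member lies 1.1 kcal/mol above that of the trifluoroacetyl member.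

The bond to examine at each transition state is C6-C7, the one that breaks. Bond orders are Wiberg bond orders in the IAO basis, at B3LYP-D3(BJ)/def2-SVP. For this bond, the share of its change in bond order that C6-C7 has made at the transition state of the trifluoroacetyl member, 43%, and that at the transition state of the 4-acetylphenyl member, 42%, are about the same. Along the path, the transition state is central in both members.

The end of the step has its own pair of numbers: the reaction energy in electronic energy between the separate, relaxed molecules of the two sides at ωB97M-V/def2-TZVP//B3LYP-D3(BJ)/def2-SVP in the gas phase for the trifluoroacetyl member, -2.6 kcal/mol, is higher than that for the 4-acetylphenyl member, -4.7 kcal/mol. One further comparison concerns the barriers themselves: the barrier in electronic energy above the reactant at its lowest located minimum at B3LYP-D3(BJ)/def2-SVP in the gas phase for the trifluoroacetyl member, 34.1 kcal/mol, is lower than that for the 4-acetylphenyl member, 35.5 kcal/mol.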